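A: Begin with the drawing, `C[O:3][C@H:8](N)/[C:2](C)=[CH:9]\O`. C8 is a saturated carbon that bears the methoxy oxygen O3, an amino group and a hydrogen. C2 carries a methyl group and is double-bonded to C9. C9 carries a hydroxyl group and a hydrogen.

B: And the product?

A: `C[O:3][C@@H:9](O)/[C:2](C)=[CH:8]\N`. There O3 sits on C9 beside the hydroxyl group, and C8 is the alkene carbon that bears the amino group. The whole step reads `C[O:3][C@H:8](N)/[C:2](C)=[CH:9]\O>>C[O:3][C@@H:9](O)/[C:2](C)=[CH:8]\N`.

B: So which bonds have to change?

A: C8-O3 breaks. C9-O3 forms. C2-C8 rises to a double bond, and C9-C2 drops to a single bond. The reacting atoms O3, C8, C2 and C9 form a ring of four atoms at the transition state.

B: What would one expect from the structures alone, with no number in hand?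

A: A forecaster who saw only the structures reasoned that a shift of this kind should be electronically disfavoured. It pictured a polar transition state in which the methoxy oxygen would hover as an anion over a three-carbon cation. The forecaster argued that the amino group would stabilise positive charge at C8, and that the hydroxyl group would do the same at C9 somewhat more weakly. The forecaster thought these groups would bring the barrier down, but it expected the charge separation to remain costly.

B: And for the two carbon-oxygen contacts?

A: Both distances were expected to be long. The forecaster judged the amino group to be the better donor, so it expected the departure from C8 to be pushed further than the approach to C9. In absolute length the forecaster expected the breaking bond to be the slightly shorter of the two.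

B: Then the geometry. How long are the two contacts at the saddle point?

A: The calculation gives this comparison: C8-O3 at the transition state, 2.48 Å, is longer than C9-O3, 2.39 Å.

B: How does that sit with the forecast lengths?

A: On the breaking bond: the blind forecast of 2.05 Å for C8-O3 at the transition state is 0.43 Å shorter than the calculated value. On the forming bond: the forecast of 2.15 Å for C9-O3 is 0.24 Å shorter than the calculated value. The guess that the breaking bond would be the shorter of the two does not hold.

B: Lengths alone do not tell me how far each bond has changed. What are you counting with?

A: A word on the measures: the charges are IAO charges and the bond orders are of Wiberg's kind, in the IAO basis, at B3LYP-D3(BJ)/def2-SVP on the data set's geometries. The calculation gives a C8-O3 bond order of 0.21 at the transition state and a C9-O3 bond order of 0.23.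

B: As shares of each bond's own change?

A: On how far each has come: C8-O3 has made 78% of its change in bond order, and C9-O3 has made 24% of its change in bond order. On the two changing bonds: the blind forecast that C8-O3 would be further along than C9-O3 at the transition state holds: at the transition state, C9-O3 is less advanced than C8-O3.

B: And the carbon framework between them?

A: The calculation shows a C2-C8 bond order of 1.29 at the transition state and a C9-C2 bond order of 1.49.

B: Where does the charge lie in that picture?

A: The calculation puts a charge of -0.69 e on O3, beside a charge of 0.11 e on C8 and a charge of 0.16 e on C9.

B: Which side does the saddle point look like?

A: On average, the two forming and breaking bonds have made 51% of their change in bond order on average, and this is a central transition state.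

B: Now the energies. Under what convention?

A: For the energies, what follows is electronic energy at B3LYP-D3/TZVP in the gas phase wherever nothing else is named, with each barrier counted from the reactant as the data set optimised it on its own. The saddle point and the energies, at B3LYP-D3/TZVP, come from the RGD1 data set, which assigned the saddle point to this reaction with a trained classifier and reports no path followed from it at a DFT level; ours, on the data set's geometries, are the bond orders and charges, at B3LYP-D3(BJ)/def2-SVP. The data set lists this step in the opposite direction: the side told here as the reactant is the one that it lists as the product, and the barrier told here is counted from the data set's own energies of the saddle point and of that side.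

B: How high is the barrier?

A: The calculation gives a barrier of 43.0 kcal/mol in electronic energy at B3LYP-D3/TZVP in the gas phase (above the reactant as the data set optimised it on its own). On the barrier height: the blind forecast of 38.0 kcal/mol for the barrier in electronic energy at B3LYP-D3/TZVP in the gas phase (above the reactant as the data set optimised it on its own) lies 5.0 kcal/mol under the calculated value.

B: How do the two sides compare?

A: The calculation gives a reaction energy in electronic energy at B3LYP-D3/TZVP in the gas phase (between the molecules of the two sides, each as the data set optimised it on its own) that comes to -9.8 kcal/mol.

B: And the way back?

A: For the back reaction the calculation gives a reverse barrier in electronic energy at B3LYP-D3/TZVP in the gas phase (above the product as the data set optimised it on its own) that comes to 52.7 kcal/mol.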